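In the step `FC(F)(F)[C:8]([C@H:5](c1ccccc1)[CH2:4][CH:7]=[CH2:3])=[CH2:9]>>FC(F)(F)/[C:8](=[CH:5]/c1ccccc1)[CH2:9][CH2:3][CH:7]=[CH2:4]`, a phenyl group and a hydrogen sit on C5, and the neighbouring C8 carries the trifluoromethyl group. C5 also bears C4, a methylene group joined to C7, and C7 is double-bonded to the methylene end C3. C8 is double-bonded to the methylene end C9. As drawn, from left to right, this step is a Cope rearrangement. The C4-C5 bond breaks and a new bond C3-C9 forms. C7-C4 and C5-C8 each rise to a double bond, and C3-C7 and C8-C9 each drop to a single bond. The phenyl group and the trifluoromethyl group end up on the two carbons of one double bond in the product, and the far end of the chain is a new terminal alkene. At the saddle point the reacting atoms form a ring of six atoms, in a boat shape. The saddle point and the minima on both sides were optimised at B3LYP-D3(BJ)/def2-SVP, and every other level named below is a single point on those geometries. How high is the barrier at the level of the geometry? How far does that number differ from level to level, and what becomes of the reaction energy?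

Unless something else is named, an energy here is an electronic energy at B3LYP-D3(BJ)/def2-SVP in the gas phase, and a barrier is counted from the reactant at its lowest located minimum. The calculation gives a barrier of 36.5 kcal/mol in electronic energy above the reactant at its lowest located minimum at B3LYP-D3(BJ)/def2-SVP in the gas phase. The overall step comes with a -5.1 kcal/mol reaction energy in electronic energy between the separate, relaxed molecules of the two sides at B3LYP-D3(BJ)/def2-SVP in the gas phase.

The next single point, a change of basis set alone, yields a barrier of 35.7 kcal/mol in electronic energy above the reactant at its lowest located minimum at B3LYP-D3(BJ)/def2-TZVP//B3LYP-D3(BJ)/def2-SVP in the gas phase. For the overall step, this single point has a -4.5 kcal/mol reaction energy in electronic energy between the separate, relaxed molecules of the two sides at B3LYP-D3(BJ)/def2-TZVP//B3LYP-D3(BJ)/def2-SVP in the gas phase. Going from B3LYP-D3(BJ)/def2-SVP to B3LYP-D3(BJ)/def2-TZVP//B3LYP-D3(BJ)/def2-SVP, in electronic energy in the gas phase, moves the barrier, counted from the reactant at its lowest located minimum, by 0.8 kcal/mol, which counts as about the same.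

Two further single points share one functional and differ in basis set. The first of them yields a barrier of 42.5 kcal/mol in electronic energy above the reactant at its lowest located minimum at M06-2X/6-31G(d)//B3LYP-D3(BJ)/def2-SVP in the gas phase. Its value for the overall step is a -4.8 kcal/mol reaction energy in electronic energy between the separate, relaxed molecules of the two sides at M06-2X/6-31G(d)//B3LYP-D3(BJ)/def2-SVP in the gas phase. Going from B3LYP-D3(BJ)/def2-SVP to M06-2X/6-31G(d)//B3LYP-D3(BJ)/def2-SVP, in electronic energy in the gas phase, raises the barrier, counted from the reactant at its lowest located minimum, by 6.0 kcal/mol. The second of them yields a barrier of 42.3 kcal/mol in electronic energy above the reactant at its lowest located minimum at M06-2X/6-311+G(d,p)//B3LYP-D3(BJ)/def2-SVP in the gas phase. Its value for the overall step is a -3.2 kcal/mol reaction energy in electronic energy between the separate, relaxed molecules of the two sides at M06-2X/6-311+G(d,p)//B3LYP-D3(BJ)/def2-SVP in the gas phase. Going from B3LYP-D3(BJ)/def2-SVP to M06-2X/6-311+G(d,p)//B3LYP-D3(BJ)/def2-SVP, in electronic energy in the gas phase, raises the barrier, counted from the reactant at its lowest located minimum, by 5.8 kcal/mol.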